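In the lactone `O=c1[cH:8][cH:9][cH:3][cH:6]o1`, C6 carries the ring oxygen and C8 carries the ring carbonyl carbon, each with one hydrogen; in chloroethene `[CH2:2]=[CH:7]Cl`, C7 carries the chlorine and one hydrogen, and C2 is the unsubstituted methylene end. The step as drawn is `O=c1o[cH:6][cH:3][cH:9][cH:8]1.Cl[CH:7]=[CH2:2]>>O=C1O[C@H:6]2[CH:3]=[CH:9][C@@H:8]1[CH2:2][C@@H:7]2Cl`. As drawn, from left to right, this step is a Diels-Alder reaction of a 2-pyrone with an alkene. The lactone is a six-membered ring of five carbons and one oxygen, with a carbonyl oxygen outside the ring. The four ring carbons C6, C3, C9 and C8 make up the diene unit, and C7 and C2 make up the alkene. Two bonds form: C8-C2 and C6-C7. No bond breaks. C2-C7 drops to a single bond. C3-C6 drops to a single bond, C8-C9 drops to a single bond, and C9-C3 rises to a double bond. The product `O=C1O[C@H:6]2[CH:3]=[CH:9][C@@H:8]1[CH2:2][C@@H:7]2Cl` is a bicyclic lactone with C6 and C8 as its bridgehead carbons, joined by three two-atom bridges: the carbonyl carbon with the ring oxygen, the alkene pair C3 and C9, and the saturated pair C7 and C2. Chlorine stands on C7, the carbon bonded to C6, which bears the ring oxygen; the methylene C2 is bonded to C8, which bears the carbonyl carbon. C6, C7 and C8 are drawn as stereocentres, each with one hydrogen. The geometries come from B3LYP-D3(BJ)/def2-SVP and stay the same at both levels; by reaction energy is meant the difference between the separate, relaxed molecules of the two sides; the comparison is of electronic energies in the gas phase. This step's reaction energy is -19.0 kcal/mol at B3LYP/def2-SVP and -27.1 kcal/mol at B3LYP-D3(BJ)/def2-SVP; the shift is -8.1 kcal/mol. Over 317 counted steps of this class, the median shift is -10.4 kcal/mol and eight of ten fall between -12.2 kcal/mol and -8.8 kcal/mol; this step, one of those counted, lies over that span. For a further step in this class, the estimate of the reaction energy at B3LYP-D3(BJ)/def2-SVP is the value at B3LYP/def2-SVP less 10.4 kcal/mol, usually to within 1.8 kcal/mol, that span's farthest reach from its median; that margin is on the change of level alone. Applied to this step, the rule turns -19.0 kcal/mol into -29.4 kcal/mol (less 10.4 kcal/mol), against -27.1 kcal/mol at B3LYP-D3(BJ)/def2-SVP, 2.3 kcal/mol away, outside the margin.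

How often such an estimate holds was counted on some computed cases of the class; for further cases it may hold less often.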